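Which bonds change in these two rearrangements, and what does the calculation find for each?

Take the drawing `C[CH:9]([CH3:2])[CH:3](N)[O:8]O>>C[CH:9]([O:8]O)[CH:3](N)[CH3:2]`, which is the first reaction. C3-C2 forms and C9-O8 forms; C9-C2 breaks and C3-O8 breaks. Now take `Nc1c[cH:1][nH:5][cH:4]1>>NC1=[C-:4][NH2+:5][CH:1]=C1`, which is the second reaction. N5-H4 forms and C4-H4 breaks. These are all the bonds made or unmade in the drawings, four in the one case and two in the other.

Go back to the first reaction and look at what the molecule is. The starting molecule `C[CH:9]([CH3:2])[CH:3](N)[O:8]O` is an open, saturated chain. C3 carries an amino group, one hydrogen and, through O8, a hydroperoxy group whose outer oxygen holds a hydrogen. Its fourth neighbour is C9. C9 carries one hydrogen and two methyl groups, and one of these methyl groups is C2. In the product `C[CH:9]([O:8]O)[CH:3](N)[CH3:2]` C9 and C3 are still neighbours, the amino group is still on C3, and the unlabelled methyl group is still on C9. What has moved is the methyl group C2, now on C3, and the hydroperoxy group, now attached to C9 through O8. The two groups have changed places across a pair of neighbouring carbons. O8 keeps its bond to the outer oxygen, and C2 keeps its three hydrogens. The four named atoms, C2, C3, O8 and C9, are all carbon or oxygen, and at the transition state the reacting atoms form a ring of four atoms. Count the bonds to hydrogen off the drawing: six in the two methyl groups, one on C9, one on C3, two in the amino group and one in the hydroperoxy group. That makes eleven, and each of the eleven joins the same two atoms at the end.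

Now the second reaction. Its starting molecule is a ring of five atoms, four carbons and one nitrogen, with an amino group on one of the carbons. In `Nc1c[cH:1][nH:5][cH:4]1` N5 is the ring nitrogen and holds one hydrogen. C1 and C4 are its two neighbours in the ring, and each holds one hydrogen; the one on C4 is H4. The amino group stands on the carbon next to C4. In the product `NC1=[C-:4][NH2+:5][CH:1]=C1` the former H4 stands on N5, which now holds two hydrogens and is drawn with a positive formal charge. C4 is left bare of hydrogen and is drawn with a negative formal charge. The ring is still closed and the amino group is where it was. The product shows two double bonds in the ring, one from C4 to the carbon with the amino group and one from C1 to the carbon beside it. Counting bonds to hydrogen here gives two in the amino group, three on ring carbons and one on N5, six in all. At the end there are six again, but one of them joins H4 to a different atom.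

Where are the two alike in the drawings? Each molecule bears an amino group that takes no part in the change, and in each the thing that moves goes from one atom to the atom next to it. They part in much else. One is a chain with two oxygens, the other a ring free of oxygen. One exchanges two whole groups, the other shifts a single atom. One ends with no formal charge anywhere, the other with a pair of opposite charges on neighbouring ring atoms.

Read off the two drawings, one or more of the bonds that form or break in the second reaction end at a hydrogen atom, in the first reaction none does; both start from one molecule and end as one.

The level is ωB97M-V/def2-TZVP on geometries from B3LYP-D3(BJ)/def2-SVP in the gas phase throughout; each barrier is counted from the minimum at the reactant end of the path. A frequency calculation at B3LYP-D3(BJ)/def2-SVP gives the zero-point and thermal terms; the temperature is 298.15 K. The first reaction's barrier in kcal/mol: electronic energy 90.0; with zero-point energy 86.1; enthalpy 86.6; free energy (harmonic, 1 atm) 85.7; free energy (low modes after Grimme, 1 M) 85.6. The second reaction's barrier in kcal/mol: electronic energy 85.1; with zero-point energy 81.8; enthalpy 81.6; free energy (harmonic, 1 atm) 81.9; free energy (low modes after Grimme, 1 M) 81.9. Moving the standard state from 1 atm to 1 M leaves both free-energy barriers as they are: in each reaction one species goes in and one saddle point comes out. What is left of the last step once the standard state is set aside, -0.1 in the first reaction and 0.0 kcal/mol in the second, is the low modes' treatment after Grimme.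

For the swap of a methyl group and a hydroperoxy group around four heavy atoms, the first reaction's zero-point step, -3.9 kcal/mol, lies below the first tenth of the 2,894 reactions from one molecule with no hydrogen among the atoms whose bonds form or break, whose changing bonds close a ring of four: median -1.9, first and last tenth -3.3 and -0.8 kcal/mol. With H4 passing from C4 to N5 in the ring, among the 624 reactions from one molecule, where a hydrogen goes from carbon to nitrogen, the zero-point step has a median of -3.9 and its first and last tenth at -4.9 and -3.1 kcal/mol: the second reaction's, -3.3 kcal/mol, lies between these two tenths. Set the chain and the ring side by side: adding zero-point energy moves the first reaction's barrier by -3.9 and the second reaction's by -3.3 kcal/mol: the first reaction's step is the lower by 0.6 kcal/mol. Bonds to hydrogen, counted off the drawings above, are the next thing to look at: the first reaction has eleven modes above 2,500 cm-1 in the reactant and eleven at the saddle point; the second has six and five; in both the first count equals the number of bonds to hydrogen atoms. In the calculation, the modes above 2,500 cm-1 move the first reaction's barrier by +0.6 and the second's by -4.9 kcal/mol: the second reaction's part is the lower by 5.5 kcal/mol; all other modes together move the first's by -4.5 and the second's by +1.6 kcal/mol. For a pair made of a heavy-atom swap and a hydrogen shift, against the run of pairs of this kind, of which 79 in 100 show it, the reaction with a hydrogen among the atoms whose bonds form or break does not have the lower zero-point step. Across the whole way from chain and ring to their saddle points, in electronic energy the first reaction's barrier is the higher by 4.9 kcal/mol, in free energy (low modes after Grimme, 1 M) by 3.7 kcal/mol: the gap has shrunk by 1.2 kcal/mol.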